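Start with the bonds that form and break as an aryl ketone meets a ruthenium hydride: `C=C(C)[C@H]1Cc2c(cc(OC)c([C:1](C)=[O:6])c2OC)O1.[RuH:4]1<-2<-3<-4<-5<-6(<-[NH2:5]CC[N]1S(=O)(=O)C)<-[cH]1[c]6(C)[cH]5[cH]2[c]3(C(C)C)[cH]14>>C=C(C)[C@H]1Cc2c(cc(OC)c([C@@H:1](C)[OH:6])c2OC)O1.[Ru:4]<-1<-2<-3<-4<-56([N](CC[NH:5]6)S(C)(=O)=O)<-[cH]6[c]5(C)[cH]1[cH]4[c]2(C(C)C)[cH]63`. In the drawing C1-H4 and O6-H5 form, and Ru4-H4 and N5-H5 break. A neural network potential named OrbMol v2 produced the energies and coordinates. How do you read the drawing? Arrows in the drawing mark atoms through which ligands lend electrons to the metal, and arrows from neighbouring carbons stand together for one side-on hold. What kind of step is this? The step is the reduction of a carbonyl group by a ruthenium hydride and the amine bound beside it. What sits on the metal? At the start Ru4 holds cymene and a mesylated ethylenediamine. The hydride H4 sits on Ru4, and the proton H5 sits on N5, the amine nitrogen of that ligand. Now look at the partner: its carbonyl carbon C1 carries a methyl group and O6, and it sits on an aromatic ring between two methoxy groups, a ring fused to an oxygen ring bearing an isopropenyl group. The two molecules form a single complex at the start and at the end. The aromatic ring on C1 faces the ring ligand of Ru4, and the opposite arrangement was not computed.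

The forecaster saw the structures, the type of step, the method and a remark on the start, and no number. The forecaster pictured H4 and H5 moving in one concerted, uneven step around a closed ring, with no bond from the carbonyl to the metal. It expected hydride transfer to lead and the proton to follow late, with O6 already strongly hydrogen-bonded to H5. It judged the ketone a poor acceptor, reasoning that the flanking methoxy groups twisted the acetyl out of the ring plane and added bulk, while the electron-rich ring lowered the electrophilicity of C1. It reasoned that attractive contact between the aromatic faces offset part of the crowding, and that the mesyl group made H5 more acidic but the hydride a little weaker, effects it took to cancel roughly. Counting from a bound minimum that already held a hydrogen bond, it expected a modest barrier, and it judged that a poor acceptor shifted the saddle point later, with C1-H4 fairly short and Ru4-H4 only modestly stretched. For the energy change, it weighed the new carbon-hydrogen and oxygen-hydrogen bonds against an unsaturated metal amide, partly relieved by its nitrogens and by the alcohol still hydrogen-bonded to it, and it expected a roughly balanced step, slightly uphill.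

Now turn to the calculation. OrbMol v2 aims to copy ωB97M-V/def2-TZVPD, and a small network trained at this level on similar steps corrected the electronic energies. Electronic energies contain no zero-point energy, and a hydrogen moves in this step. The scale is gas-phase electronic energy, from the starting form. The step climbs to a saddle point 22.1 kcal/mol above the start. Only one starting conformer and arrangement of the partners was followed. The step ends 7.2 kcal/mol above its start. That leaves a return barrier of 14.9 kcal/mol. Where are the two moving hydrogens by then? At the transition state the hydride lies nearer to carbon than to the metal but still bridges both, and the proton is on the move. C1-H4 is 1.23 Å at the top of the barrier, and Ru4-H4 is 1.89 Å at the top of the barrier. At the top of the barrier O6-H5 is 1.30 Å, and at the top of the barrier N5-H5 reads 1.20 Å. At the top of the barrier O6-C1 comes to 1.33 Å, and Ru4-N5 is 2.09 Å at the top of the barrier. The angle Ru4-H4-C1 is 155° at the top of the barrier, and the angle N5-H5-O6 is 167° at the top of the barrier. Bond lengths at the start and the end are left out, as too few were checked. The path runs through to the alcohol, and it is less sure that no ion pair, with the hydride alone moved, lies on the way behind a saddle point of its own.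

And the forecast? The forecast of 11.0 kcal/mol for the barrier was 11.1 kcal/mol too low. The guess of 3.0 kcal/mol for the end minus the start lay 4.2 kcal/mol too low. For C1-H4 at the saddle point the forecast stood at 1.50 Å, 0.27 Å too long. For Ru4-H4 at the saddle the guess came to 1.75 Å, 0.14 Å too short.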